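What could the forecaster see? The structures, the bonds that change, the level and the medium. What could it not see? Any number of the calculation. I begin from the same place, with the drawing. The reaction as drawn is `C[C:6](=[O:1])[CH:3]=[C:9]=[O:8].C[C:2](CF)=[O:5]>>C[C:6]1=[CH:3][C:9](=[O:8])[O:5][C@@:2](C)(CF)[O:1]1`. The step drawn here, read from left to right, is a [4+2] cycloaddition of an alpha-oxoketene with a carbonyl compound to a 1,3-dioxin-4-one. Partner A is `C[C:6](=[O:1])[CH:3]=[C:9]=[O:8]`, which bears O1, C3, C6, O8 and C9, and partner B is `C[C:2](=[O:5])CF`, which bears C2 and O5.

I read the drawing atom by atom. O1 is the acyl oxygen on C6, and C6 carries a methyl group. C3 carries one hydrogen and sits between C6 and C9. C9 is the ketene carbon, joined to C3 and O8. O5 is the carbonyl oxygen on C2. C2 carries a methyl group and the fluoromethyl group. O1-C2 forms. C9-O5 forms. C2-O5 drops to a single bond. O1-C6 drops to a single bond. C3-C9 drops to a single bond. C6-C3 rises to a double bond. The product holds a six-membered ring with two ring oxygens.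

Now the forecaster's route. The forecaster judged C9 the most electrophilic site in the system. It reasoned that O5 would approach C9 first. It expected C9-O5 to run ahead at the transition state. The forecaster judged O1 a weak nucleophile. It expected O1-C2 to lag and to stay long. The forecaster reasoned that the fluoromethyl group would help the lagging bond and slow the leading one, and that these effects would roughly cancel. The forecaster concluded that the ketene would be a very reactive partner. The forecaster inferred a barrier from that, and a length for each forming bond. The forecaster pictured a central transition state, since one bond would be largely made while the other would be only beginning.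

I turn to the calculation and fix my order: energy, cost, orbitals, geometry, charge, bond order. Barriers are counted from the separated molecules; unless something else is named they are given in electronic energy, in the gas phase, at ωB97M-V/def2-TZVP//B3LYP-D3(BJ)/def2-SVP. I take the whole step before its climb. The calculation sets it at a reaction energy of -29.8 kcal/mol in electronic energy between the separate, relaxed molecules of the two sides at ωB97M-V/def2-TZVP//B3LYP-D3(BJ)/def2-SVP in the gas phase. Now the climb. The computed path has a barrier in electronic energy above the separated molecules at ωB97M-V/def2-TZVP//B3LYP-D3(BJ)/def2-SVP in the gas phase that comes to 3.4 kcal/mol. The blind forecast of 17.0 kcal/mol for the barrier in electronic energy above the separated molecules at ωB97M-V/def2-TZVP//B3LYP-D3(BJ)/def2-SVP in the gas phase lies 13.6 kcal/mol over the calculated value.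

I leave the height there. What does it cost to bend each partner into shape? The electronic distortion energy of partner A at B3LYP-D3(BJ)/def2-SVP in the gas phase, 13.7 kcal/mol, is larger than that of partner B, 2.8 kcal/mol. Set beside that cost stands an electronic interaction energy of -19.3 kcal/mol between the two distorted partners at the transition state at B3LYP-D3(BJ)/def2-SVP in the gas phase.

Then the frontier orbitals. Partner A shows the HOMO of partner A at -7.1 eV at B3LYP-D3(BJ)/def2-SVP and the LUMO of partner A at -1.7 eV at B3LYP-D3(BJ)/def2-SVP. Partner B shows the HOMO of partner B at -7.1 eV at B3LYP-D3(BJ)/def2-SVP and the LUMO of partner B at -0.8 eV at B3LYP-D3(BJ)/def2-SVP. I pair them across the two molecules. The gap from the HOMO of partner A to the LUMO of partner B at B3LYP-D3(BJ)/def2-SVP, 6.2 eV, is larger than the gap from the HOMO of partner B to the LUMO of partner A at B3LYP-D3(BJ)/def2-SVP, 5.5 eV.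

Geometry now. I start with O1-C2. The optimised structure has O1-C2 measuring 2.22 Å at the transition state. The forecast of 2.35 Å for O1-C2 is 0.13 Å longer than the calculated value and counts as a hit.

On to C9-O5. The saddle point shows C9-O5 measuring 1.99 Å. The forecast of 1.75 Å for C9-O5 is 0.24 Å shorter than the calculated value. The finished ring has O1-C2 measuring 1.44 Å at the product end of the path and C9-O5 measuring 1.39 Å.

Lengths give me one ruler. Charges and bond orders give me two others. Charges are IAO charges and bond orders are Wiberg bond orders in the IAO basis, at B3LYP-D3(BJ)/def2-SVP. Charge comes next. Partner A has taken up 0.10 e of charge at the transition state, and partner B has given up 0.10 e of charge at the transition state. Atom by atom, C9 carries 0.51 e on C9 at the reactant end of the path and 0.48 e on C9 at the transition state. Its new neighbour carries -0.42 e on O5 at the reactant end of the path and -0.41 e on O5 at the transition state.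

Now the bonds that were already there. At the C9 end of partner A I read a C3-C9 bond order of 1.46 and a C9-O8 bond order of 2.02. At the O1 end I read an O1-C6 bond order of 1.64 and a C6-C3 bond order of 1.19. In partner B I read a C2-O5 bond order of 1.64.

How far have the two forming bonds come? The computed values are an O1-C2 bond order of 0.14 and a C9-O5 bond order of 0.26. O1-C2 has covered 16% of the way to its product bond order, and C9-O5 has covered 27% of the way to its product bond order. On average the two forming bonds stand at 21% of their change in bond order. That leaves the look of the saddle point. The blind forecast that the transition state would be central does not hold: this is an early transition state.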